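Question: given `CS[C:3](=[S:8])[O:2][c:1]1ccc(Oc2ccccc2)cc1>>CS[C:3]([S:8][c:1]1ccc(Oc2ccccc2)cc1)=[O:2]`, which bonds are made and broken between the labelled atoms, what sits at those atoms, and where does this step stand in its class?

The bond C1-S8 has to be made and the bond C1-O2 has to be broken. The step drawn here, read from left to right, is a 1,3 shift of an aryl group from oxygen to sulfur in O-aryl thiono compounds.

On the reactant side, C3 is a thiocarbonyl carbon with three partners: S8 by a double bond, O2 by a single bond, and the sulfur atom of a methylsulfanyl group by a single bond. S8 is terminal, with C3 as its one partner. O2 bridges C3 and C1, and C1 is a carbon of a benzene ring. The ring carbon para to C1 bears a phenoxy group, whose ether oxygen links the ring to a second, unsubstituted benzene ring.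

The product is a carbonyl compound. Here O2 is terminal and doubly bonded to C3, while S8 bridges C3 and C1. C3 now carries two sulfur atoms, S8 and that of the methylsulfanyl group.

Beside the new bond and the lost one, O2-C3 rises to a double bond and C3-S8 drops to a single bond. Reactant and product contain the same atoms, and both are neutral as drawn, so the step is an isomerisation. C1 carries no hydrogen on either side, and each of its two ring neighbours carries one.

All energies are electronic energies in the gas phase; a reaction energy is the difference between the reactant and the product, each at its lowest located minimum; one set of geometries, optimised at B3LYP-D3(BJ)/def2-SVP, serves both levels. The reaction energy of this step is -13.8 kcal/mol at B3LYP-D3(BJ)/def2-SVP, -15.4 kcal/mol at ωB97M-V/def2-TZVP; that is a shift of -1.6 kcal/mol. Among the 253 steps counted for this class, the same change of level shifts the reaction energy by -1.4 kcal/mol in the median, by -1.9 kcal/mol to -1.0 kcal/mol in eight of ten; among those counted, this step lies inside that span. With a further step of this class in hand, the reaction energy at ωB97M-V/def2-TZVP is estimated as the one at B3LYP-D3(BJ)/def2-SVP less 1.4 kcal/mol; 0.5 kcal/mol is the margin (how far that span reaches from its median); the margin tells how well the one level can stand in for the other in this class, not how accurate either is. Worked on this step, -13.8 kcal/mol less 1.4 kcal/mol makes -15.2 kcal/mol, against -15.4 kcal/mol at ωB97M-V/def2-TZVP, a gap of 0.2 kcal/mol, inside the margin; the rule aside, 1.6 kcal/mol separates the value at B3LYP-D3(BJ)/def2-SVP from the value at ωB97M-V/def2-TZVP.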